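On the left of `CC(N)(C[CH2:9][CH2:4][NH2:3])[C:6](O)=[O:1]>>CC1(N)C[CH2:9][C:6]1(O)[OH:1].[NH:3]=[CH2:4]` stand a carboxylic acid group at C6 and a primary amino group at N3, with C4 and C9 as methylene carbons. A carbon-carbon bond forms, a hydrogen-oxygen bond forms, a carbon-carbon bond breaks, a hydrogen-nitrogen bond breaks, a carbon-nitrogen single bond becomes a double bond and a carbon-oxygen double bond becomes a single bond: this pattern the step shares with the other members of its class, steps that start from one molecule, all from a public data set, all recomputed at one level. Of a structure only the changing bonds, and which of them have an atom in common, decide on membership; 10 non-hydrogen atoms is the largest member's size.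

What is the starting molecule? It is a single open-chain amino acid. Its quaternary carbon bears a methyl group, an amino group, the carboxylic acid group and a chain of three methylene carbons that ends in a second amino group. Along that chain come an unlabelled methylene, then C9, then C4. N3 carries two hydrogens, one of them H3. C6 is the acid carbon, and it bears a hydroxyl group and the carbonyl oxygen O1.

Which bonds change between these atoms? The chain is cut between its two labelled carbons: C4-C9 breaks. C9 gains C6 as its new partner: C9-C6 forms. N3-H3 breaks and O1-H3 forms. C4-N3 rises to a double bond, and C6-O1 drops to a single bond. At the saddle point C9, C6, O1, H3, N3 and C4 form a ring of six atoms.

What comes out? Two molecules. One holds a new four-membered carbon ring, made up of the quaternary carbon, the unlabelled methylene, C9 and C6. C6 bears two hydroxyl groups, and O1 carries the former H3. The other is methanimine, with C4 as its methylene end and N3 bearing one hydrogen.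

The two barriers told here count from the minimum at the reactant end of the path; in this class one molecule passes through the saddle point; all at B3LYP-D3(BJ)/def2-SVP in the gas phase, the geometries and harmonic frequencies too. The energy that vibrations keep at absolute zero, the zero-point energy, differs between starting point and saddle point: that difference is added to the electronic barrier. This step has an electronic barrier of 80.1 kcal/mol; with zero-point energy it stands at 75.2 kcal/mol: a correction of -4.9 kcal/mol. -3.3 kcal/mol is the median correction over 53 of the class's steps, and -4.6 kcal/mol to -1.9 kcal/mol holds four in five of them; the step told here lies under that range. For a further step of the class: its electronic barrier less 3.3 kcal/mol, margin 1.4 kcal/mol: enough in at least four of five counted steps. What the median correction gives here, 76.8 kcal/mol, misses the computed 75.2 kcal/mol by 1.6 kcal/mol: outside the margin.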